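`C/[CH:2]=[CH:1]/C(F)(F)F.C[C:8](=[O:5])[O:9][OH:10]`

C2-O10 and C1-O10 form, H10-O5 forms, and O10-H10 and O10-O9 break in `C/[CH:2]=[CH:1]/C(F)(F)F.C[C:8](=[O:5])[O:9][OH:10]>>C[C@@H:2]1[C@@H:1](C(F)(F)F)[O:10]1.C[C:8]([OH:5])=[O:9]`. In the same step, C2-C1 drops to a single bond, O9-C8 rises to a double bond and C8-O5 drops to a single bond. O10 ends up joined to C1 and C2, and H10 ends up on O5. The trifluoromethyl group stays on C1 and the methyl group on C2.

The step drawn here, read from left to right, is an epoxidation of an alkene by a peracid (the Prilezhaev reaction).

How high is the barrier to all of this? And does one saddle point carry one number, or does the number depend on what is counted, how it is computed and what surrounds the molecules?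

Start with the plain question of height. For the energies, the level is ωB97M-V/def2-TZVP//B3LYP-D3(BJ)/def2-SVP in the gas phase and the energies are given in electronic energy, unless something else is named; a barrier is counted from the separated molecules. On that footing the calculation finds a barrier of 27.2 kcal/mol in electronic energy above the separated molecules at ωB97M-V/def2-TZVP//B3LYP-D3(BJ)/def2-SVP in the gas phase.

Does the vibrational energy of the molecules alter that figure? The computed step has a barrier of 26.7 kcal/mol in electronic energy with zero-point energy above the separated molecules at ωB97M-V/def2-TZVP//B3LYP-D3(BJ)/def2-SVP in the gas phase. Enthalpy brings a barrier of 26.7 kcal/mol in enthalpy above the separated molecules at ωB97M-V/def2-TZVP//B3LYP-D3(BJ)/def2-SVP in the gas phase.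

What about free energy? That quantity, for an activation, is the gap between the saddle point and the reactants at a given temperature and standard state, and it enters a rate constant. For this saddle point the calculation arrives at a barrier of 37.8 kcal/mol in free energy (harmonic, 1 atm) above the separated molecules at ωB97M-V/def2-TZVP//B3LYP-D3(BJ)/def2-SVP in the gas phase. A different handling of the low modes gives a barrier of 39.3 kcal/mol in free energy (low modes after Grimme, 1 atm) above the separated molecules at ωB97M-V/def2-TZVP//B3LYP-D3(BJ)/def2-SVP in the gas phase. The standard state is the remaining choice. The harmonic treatment then gives a barrier of 35.9 kcal/mol in free energy (harmonic, 1 M) above the separated molecules at ωB97M-V/def2-TZVP//B3LYP-D3(BJ)/def2-SVP in the gas phase, and the treatment of the low modes gives a barrier of 37.4 kcal/mol in free energy (low modes after Grimme, 1 M) above the separated molecules at ωB97M-V/def2-TZVP//B3LYP-D3(BJ)/def2-SVP in the gas phase.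

What does the method do to the number, with the structures left alone? Keeping the structures of the saddle point and of the minima on both sides as B3LYP-D3(BJ)/def2-SVP gave them, the barrier in electronic energy above the separated molecules in the gas phase is 15.7 kcal/mol at B3LYP-D3(BJ)/def2-SVP, 14.3 kcal/mol at B3LYP-D3(BJ)/6-31G(d), 29.5 kcal/mol at M06-2X/6-311+G(d,p), 27.3 kcal/mol at ωB97X-D/def2-TZVP and 27.2 kcal/mol at ωB97M-V/def2-TZVP. Each of these can be read against the level that made the geometry. One shares its functional with that level: set against B3LYP-D3(BJ)/def2-SVP, B3LYP-D3(BJ)/6-31G(d)//B3LYP-D3(BJ)/def2-SVP lowers the barrier, counted from the separated molecules, by 1.4 kcal/mol, both in electronic energy in the gas phase. For two others, set against B3LYP-D3(BJ)/def2-SVP, M06-2X/6-311+G(d,p)//B3LYP-D3(BJ)/def2-SVP raises the barrier, counted from the separated molecules, by 13.7 kcal/mol, both in electronic energy in the gas phase, and set against B3LYP-D3(BJ)/def2-SVP, ωB97X-D/def2-TZVP//B3LYP-D3(BJ)/def2-SVP raises the barrier, counted from the separated molecules, by 11.6 kcal/mol, both in electronic energy in the gas phase.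

What does a surrounding continuum do to the saddle point? Two solvents and two models for each are at hand. Going from the gas phase to a conductor-like polarizable continuum model of acetonitrile at B3LYP-D3(BJ)/def2-SVP, in electronic energy, lowers the barrier, counted from the separated molecules, by 1.8 kcal/mol. With the other model of that solvent, going from the gas phase to the SMD (solvation model based on density) continuum model of acetonitrile at B3LYP-D3(BJ)/def2-SVP, in electronic energy, moves the barrier, counted from the separated molecules, by 1.0 kcal/mol, which counts as about the same. For the second solvent, going from the gas phase to a conductor-like polarizable continuum model of toluene at B3LYP-D3(BJ)/def2-SVP, in electronic energy, moves the barrier, counted from the separated molecules, by 0.8 kcal/mol, which counts as about the same. Its other model completes the set: going from the gas phase to the SMD (solvation model based on density) continuum model of toluene at B3LYP-D3(BJ)/def2-SVP, in electronic energy, moves the barrier, counted from the separated molecules, by 0.1 kcal/mol, which counts as about the same.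

Where does the step lead?

The path shows a -52.5 kcal/mol reaction energy in electronic energy between the minima at the two ends of the path at B3LYP-D3(BJ)/def2-SVP in the gas phase. The path ends with a -52.8 kcal/mol reaction energy in electronic energy between the minima at the two ends of the path at ωB97M-V/def2-TZVP//B3LYP-D3(BJ)/def2-SVP in the gas phase.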